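Both paths set out from the same two molecules, the diene `C/[CH:2]=[CH:5]/[CH:3]=[CH:9]/c1ccccc1` and the alkyne `N#C[C:6]#[CH:4]`. The reacting unit of the diene is the chain C2, C5, C3, C9, with a methyl group on C2 at one end and a phenyl group on C9 at the other. The alkyne has two reacting carbons: C4 carries a hydrogen and C6 carries the cyano group. On either path each end of the diene chain takes up one alkyne carbon, two new carbon-carbon bonds form and a ring of six atoms closes. In the same step C5-C3 rises to a double bond, while C2-C5 and C3-C9 drop to single bonds, and the triple bond of the alkyne becomes a double bond of the new ring. The methyl, phenyl and cyano groups stay on their carbons as substituents of that ring.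

The two ends of the diene are distinct, and so are the two ends of the alkyne, so there are two ways of joining them. Path 1, drawn as `C/[CH:2]=[CH:5]/[CH:3]=[CH:9]/c1ccccc1.N#C[C:6]#[CH:4]>>C[C@@H:2]1[CH:5]=[CH:3][C@H:9](c2ccccc2)[C:6](C#N)=[CH:4]1`, forms C2-C4 and C9-C6. Its ring reads C2, C5, C3, C9, C6, C4, and in the product `C[C@@H:2]1[CH:5]=[CH:3][C@H:9](c2ccccc2)[C:6](C#N)=[CH:4]1` the cyano-bearing carbon is bonded to the phenyl-bearing C9. Path 2, drawn as `C/[CH:2]=[CH:5]/[CH:3]=[CH:9]/c1ccccc1.N#C[C:6]#[CH:4]>>C[C@@H:2]1[CH:5]=[CH:3][C@H:9](c2ccccc2)[CH:4]=[C:6]1C#N`, forms C2-C6 and C9-C4. Its ring reads C2, C5, C3, C9, C4, C6, and in the product `C[C@@H:2]1[CH:5]=[CH:3][C@H:9](c2ccccc2)[CH:4]=[C:6]1C#N` the cyano-bearing carbon is bonded to the methyl-bearing C2. The two products are isomers.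

This leaves open questions. How far along is each transition state? How high is each barrier? Which of the two new bonds has come further on each path, and how is charge spread over the reacting carbons?

On the measures used for these questions, by bond order is meant the Wiberg bond order in the IAO basis, by charge the IAO charge, at B3LYP-D3(BJ)/def2-SVP. On each path the reacting atoms of the transition state form a ring of six atoms. In the calculation, the transition state is early in both paths.

Energies come next, and unless something else is named, barriers are counted from the separated molecules and given in electronic energy, in the gas phase, at ωB97M-V/def2-TZVP//B3LYP-D3(BJ)/def2-SVP. For the two saddle points, going from path 1 to path 2 lowers the barrier in electronic energy above the separated molecules at ωB97M-V/def2-TZVP//B3LYP-D3(BJ)/def2-SVP in the gas phase by 1.5 kcal/mol, from 18.7 kcal/mol to 17.2 kcal/mol. At ωB97M-V/def2-TZVP, path 2 is favoured over path 1, of the paths computed. Agreement among the levels tried on this verdict is partial: some of them name a different outcome.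

What sets the two transition states apart? One question concerns the balance between the two new bonds. Path 1 joins the cyano-bearing C6 to C9, and at the transition state of path 1, C9-C6 is less advanced than C2-C4. Path 2 joins the same carbon to C2, and at the transition state of path 2, C2-C6 is less advanced than C9-C4. Set side by side, the synchronicity at the transition state of path 1, 0.54, is smaller than that at the transition state of path 2, 0.69.

A second question concerns the charges on the carbons that are bonding. Path 1 shows C2 with a charge of -0.09 e at the transition state of path 1, C4 with a charge of -0.14 e and C6 with a charge of -0.10 e. Path 2 shows C2 with a charge of -0.07 e at the transition state of path 2, C6 with a charge of -0.11 e and C4 with a charge of -0.14 e. Beyond these atoms, the two paths are about the same in the mean share of their change in bond order that the two forming bonds have made and the charge on C9, all at the transition state.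

The two isomeric products come next. The reaction energy in electronic energy between the separate, relaxed molecules of the two sides at ωB97M-V/def2-TZVP//B3LYP-D3(BJ)/def2-SVP in the gas phase on path 1, -63.2 kcal/mol, and that on path 2, -63.6 kcal/mol, are about the same. The geometries themselves come from a second level of theory, and there the barrier in electronic energy above the separated molecules at B3LYP-D3(BJ)/def2-SVP in the gas phase on path 1, 11.1 kcal/mol, and that on path 2, 11.7 kcal/mol, are about the same.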